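`C=C[C:1]#[N+:6][O-:3].CC/[CH:4]=[CH:7]/C=O`

Two bonds have to be made here, C1-C7 and O3-C4, and nothing is cut outright. The partners are `C=C[C:1]#[N+:6][O-:3]` and `CC/[CH:4]=[CH:7]/C=O`. C1 is the carbon of the linear carbon-nitrogen-oxygen unit and carries a vinyl group; O3 is the negatively charged oxygen at the other end of that unit, with the positively charged N6 between them. C7 and C4 are the two carbons of the alkene in the other partner: C7 bears the aldehyde group, C4 the ethyl group. Once C1 is joined to C7 and O3 to C4, a ring closes, giving `C=C[C:1]1=[N:6][O:3][C@H:4](CC)[C@H:7]1C=O`. As drawn, C1-N6 drops to a double bond and C7-C4 drops to a single bond. At the saddle point the reacting atoms C1, N6, O3, C4 and C7 form a ring of five atoms, with the aldehyde carbonyl group s-trans to the reacting C7-C4 double bond.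

That is all the drawing tells. How high is the barrier? Before any number can be trusted, one has to know what kind of number it is. The convention is this: what follows is electronic energy at B3LYP-D3(BJ)/def2-SVP in the gas phase wherever nothing else is named, with each barrier counted from the separated molecules. The saddle point and the minima on both sides were optimised at that level, and every other level named below is a single point on those structures.

For the climb itself the optimisation yields a barrier in electronic energy above the separated molecules at B3LYP-D3(BJ)/def2-SVP in the gas phase that comes to 6.5 kcal/mol. And what lies on the far side? The ring closure ends with a -40.3 kcal/mol reaction energy in electronic energy between the separate, relaxed molecules of the two sides at B3LYP-D3(BJ)/def2-SVP in the gas phase.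

How far does the answer depend on the level that is asked? Take the relatives of the geometry's own level to begin with. The calculation finds a barrier in electronic energy above the separated molecules at B3LYP/def2-SVP//B3LYP-D3(BJ)/def2-SVP in the gas phase that comes to 13.9 kcal/mol. Set against the home value, in electronic energy in the gas phase, the change from B3LYP-D3(BJ)/def2-SVP to B3LYP/def2-SVP//B3LYP-D3(BJ)/def2-SVP raises the barrier, counted from the separated molecules, by 7.4 kcal/mol.

What does the other basis set in this family say? There the result is a barrier in electronic energy above the separated molecules at B3LYP-D3(BJ)/def2-TZVP//B3LYP-D3(BJ)/def2-SVP in the gas phase that comes to 9.9 kcal/mol. Here, in electronic energy in the gas phase, the change from B3LYP-D3(BJ)/def2-SVP to B3LYP-D3(BJ)/def2-TZVP//B3LYP-D3(BJ)/def2-SVP raises the barrier, counted from the separated molecules, by 3.4 kcal/mol.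

Now the second family of levels. What does it say with the basis set of the geometry? As computed, in electronic energy in the gas phase, the change from B3LYP-D3(BJ)/def2-SVP to ωB97X-D/def2-SVP//B3LYP-D3(BJ)/def2-SVP raises the barrier, counted from the separated molecules, by 3.8 kcal/mol. And with its other basis set? That single point leaves a barrier in electronic energy above the separated molecules at ωB97X-D/6-311+G(d,p)//B3LYP-D3(BJ)/def2-SVP in the gas phase that comes to 12.0 kcal/mol. Measured against the starting value, in electronic energy in the gas phase, the change from B3LYP-D3(BJ)/def2-SVP to ωB97X-D/6-311+G(d,p)//B3LYP-D3(BJ)/def2-SVP raises the barrier, counted from the separated molecules, by 5.4 kcal/mol. Outside that comparison, for steps of this kind the more reliable ωB97M-V/def2-TZVP puts the reaction energy about 7 kcal/mol lower than B3LYP-D3(BJ)/def2-SVP does, which would make it about -47 kcal/mol for this step. ωB97M-V/def2-TZVP also gives this step a barrier of 10.7 kcal/mol, though there it is not clearly the better level.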